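`C1COC([C:5](/[CH:2]=[CH:1]\[CH:7]=[CH2:4])=[O:3])O1`

On the carbonyl carbon C5 stands a dioxolane ring, a saturated five-membered ring with two oxygen atoms, attached through the carbon that lies between those two oxygens; C5 also bears the oxygen O3 and an unsubstituted chain of four carbons that starts at C2. The reaction as drawn is `C1COC([C:5](/[CH:2]=[CH:1]\[CH:7]=[CH2:4])=[O:3])O1>>C1COC([C:5]2=[CH:2][CH:1]=[CH:7][CH2:4][O:3]2)O1`. The step drawn here, read from left to right, is a 6 pi electrocyclic ring closure.

The reactant `[CH2:4]=[CH:7]/[CH:1]=[CH:2]\[C:5](=[O:3])C1OCCO1` is an open-chain dienone. Its six reacting atoms run in the sequence O3, C5, C2, C1, C7, C4. As drawn, C5-O3, C1-C2 and C4-C7 are the three double bonds of this sequence, and C2-C5 and C7-C1 are the single bonds between them. The double bond C1-C2 is drawn cis, with C5 and C7 on the same side of it. C2, C1 and C7 each carry one hydrogen, and C4 is a methylene end with two hydrogens. The dioxolane ring on C5 is thus the one substituent on the six atoms, and O3 and C4 are the two ends of the sequence.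

One bond forms, C4-O3, and it joins these two ends. No bond breaks. C5-O3, C1-C2 and C4-C7 each drop to a single bond, and C2-C5 and C7-C1 each rise to a double bond. The product `[CH:1]1=[CH:7][CH2:4][O:3][C:5](C2OCCO2)=[CH:2]1` holds a new six-membered ring with O3 as its one oxygen atom and two double bonds. O3 now bears the two carbons C5 and C4, C4 is a methylene carbon bound to O3 and C7, and C5 still bears the dioxolane ring, none of whose bonds changes.

The geometries come from B3LYP-D3(BJ)/def2-SVP; the barriers, electronic energies in the gas phase, count from the reactant at its lowest located minimum. +0.7 kcal/mol: by so much this step's barrier moves from B3LYP-D3(BJ)/def2-SVP, 20.2 kcal/mol, to B3LYP-D3(BJ)/def2-TZVP, 20.9 kcal/mol. Of its class 171 steps are computed alike: for them that move has a median of +0.6 kcal/mol, and eight of ten lie between +0.1 kcal/mol and +1.0 kcal/mol: this step lies inside that span. The barrier at B3LYP-D3(BJ)/def2-SVP with the class's median added came within 0.5 kcal/mol of the barrier at B3LYP-D3(BJ)/def2-TZVP in eight of ten or more of these steps: allow for as much on a next step of the class. Tried on this step: 20.8 kcal/mol expected, 20.9 kcal/mol found at B3LYP-D3(BJ)/def2-TZVP: off by 0.1 kcal/mol, inside the allowance.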